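`C=C/[CH:2]=[CH:1]\[CH:4]=[CH:7]/[CH2:5]NC(C)=O>>C=C[CH2:2]/[CH:1]=[CH:4]\[CH:7]=[CH:5]\NC(C)=O`

`C=C/[CH:2]=[CH:1]\[CH:4]=[CH:7]/[CH2:5]c1ccoc1>>C=C[CH2:2]/[CH:1]=[CH:4]\[CH:7]=[CH:5]\c1ccoc1`

The two reactions shown share their class: either one, taken from left to right as drawn, is a [1,5]-sigmatropic hydrogen shift.

The single change between the two structures is the group on C5: the acetamido member carries an acetamido group there, bonded through its nitrogen, and the 3-furyl member carries a furan ring, bonded through the ring carbon at its third position. On the left-hand side of each reaction stands an open chain of seven carbons with a vinyl end and two further double bonds, C1-C2 and C7-C4. C5 closes the chain at the other end as a saturated carbon that holds H5 and the group. The right-hand side of each reaction is an isomer of that chain, and the bond changes are the same for both members. The H5-C2 bond forms and the H5-C5 bond is lost. C5-C7 rises to a double bond, and C4-C1 rises to a double bond. C7-C4 drops to a single bond, and C1-C2 drops to a single bond. C2 is now the saturated carbon, next to the vinyl end. The changed group stands directly on C5 on both sides, on an atom whose bonds change: on the left-hand side C5 shares its bonds with H5, and on the right-hand side C5 is one end of the C5-C7 double bond.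

One definition serves both members: right-hand side less left-hand side, taken between the reactant and the product, each at its lowest located minimum; what is compared throughout is the electronic reaction energy in the gas phase; two reaction energies within 1.0 kcal/mol of each other are too close to call; otherwise the more negative one is named as the lower; reactants and products keep the structures optimised at B3LYP-D3(BJ)/def2-SVP, at whichever level their energy is computed. At M06-2X/def2-TZVP, -1.8 kcal/mol is computed as the reaction energy of the acetamido member, -0.3 kcal/mol as that of the 3-furyl member, so that the acetamido member lies 1.5 kcal/mol lower. At ωB97M-V/def2-TZVP the reaction energy of the acetamido member is -1.7 kcal/mol and that of the 3-furyl member -0.3 kcal/mol; the two differ by 1.4 kcal/mol, with the acetamido member the lower. On paper, the 3-furyl member's reaction forwards and the acetamido member's backwards add up to an exchange, whose energy is the 3-furyl member's reaction energy less the acetamido member's. The acetamido member's reaction energy shifts by +0.1 kcal/mol between M06-2X/def2-TZVP and ωB97M-V/def2-TZVP; the 3-furyl member's shifts by 0.0 kcal/mol; the difference was +1.5 kcal/mol and becomes +1.4 kcal/mol: a change of 0.1 kcal/mol. For this class the count runs over 243 pairs, which draw on 139 reactions: one reaction energy shifts by 0.6 kcal/mol and a pair's difference by 0.2 kcal/mol (median sizes); in eight pairs out of ten the difference changes by 0.6 kcal/mol at most; a lower member can be named at M06-2X/def2-TZVP in 125 pairs: at ωB97M-V/def2-TZVP the same member is lower in 118, the other in none, and the call is too close in 7; this pair was itself counted for the class. If a further pair from the class is to be judged, take the difference at ωB97M-V/def2-TZVP to be its value at M06-2X/def2-TZVP: within 0.6 kcal/mol of that value eight times out of ten; in 118 of the 125 ranked pairs the lower member stays the same; single reaction energies are shifted at least twice as much, 0.6 kcal/mol against 0.2 kcal/mol in the median; agreement between the two settings is counted; the accuracy of either level is a separate matter. This pair's own difference changes by 0.1 kcal/mol between the two settings, within the rule's 0.6 kcal/mol; the ranking is the same both times: the acetamido member lies lower at M06-2X/def2-TZVP and at ωB97M-V/def2-TZVP.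

How often such an estimate holds was counted on some computed cases of the class; for further cases it may hold less often.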